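Start with what hangs on the atoms that react, which the drawing shows plainly: `C/[N+:1]([CH2-:2])=[CH:4]\C#N.Cl[C:6]#[CH:3]>>C[N:1]1[CH2:2][C:6](Cl)=[CH:3][C@@H:4]1C#N`. As drawn, from left to right, this step is a 1,3-dipolar cycloaddition of an azomethine ylide to an alkyne.

The ylide `C/[N+:1]([CH2-:2])=[CH:4]\C#N` reacts through a stretch of three atoms: C2, N1 and C4. N1 sits in the middle and carries the formal positive charge, and a methyl group hangs on it. That methyl group takes no part in any bond change. C2 is a bare methylene end with the formal negative charge, two hydrogens and nothing else. C4, at the other end, bears one hydrogen and the cyano group, and a drawn double bond joins it to N1.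

The alkyne `Cl[C:6]#[CH:3]` brings two reacting atoms. C6 carries the chlorine and C3 carries a hydrogen, so the two ends of the triple bond differ. The drawing pairs the chlorine-bearing C6 with C2, and the hydrogen-bearing C3 with C4, the carbon that holds the cyano group.

Two bonds form, C4-C3 and C2-C6. C3-C6, a triple bond in the alkyne, is a double bond in the product. The drawn double bond at N1 is a single bond there, and both formal charges are gone.

The product `C[N:1]1[CH2:2][C:6](Cl)=[CH:3][C@@H:4]1C#N` is a five-membered ring of N1 and four carbons, with one carbon-carbon double bond. C6 still bears its chlorine and C3 its hydrogen, while C4, with its hydrogen and cyano group, is drawn as a stereocentre of one configuration.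

Geometries from B3LYP-D3(BJ)/def2-SVP; on them electronic energies in the gas phase, barriers from the complex of the two partners. From the separated molecules this step's barrier at B3LYP-D3(BJ)/def2-SVP reads 0.0 kcal/mol; they first bind to a complex 5.8 kcal/mol below them, and from that complex the barriers here are counted. The depth of the complex is no sharp number here: in a double-zeta basis close partners borrow each other's basis functions, and that lowers both the complex and the transition state by a few kcal/mol against the separated molecules. 5.8 kcal/mol at B3LYP-D3(BJ)/def2-SVP, 7.1 kcal/mol at ωB97M-V/def2-TZVP: this step's barrier moves by +1.3 kcal/mol between the two. Eight of ten of the 137 steps of its class computed alike show a move between 0.0 kcal/mol and +1.7 kcal/mol, with a median of +1.1 kcal/mol: this step lies inside that span. What to allow for on a next step of this class computed alike: 1.1 kcal/mol around the barrier at B3LYP-D3(BJ)/def2-SVP with the class's median added, as in eight of ten or more of these steps. For this step the sum is 6.9 kcal/mol and the barrier at ωB97M-V/def2-TZVP 7.1 kcal/mol: 0.2 kcal/mol apart, within the allowance; taken as it is, the barrier at B3LYP-D3(BJ)/def2-SVP misses that at ωB97M-V/def2-TZVP by 1.3 kcal/mol; this step is itself among the 137 steps counted.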